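`C/[CH:9]=[CH:3]\N.[H]/[N:7]=[C:4](/C)N`

The bonds to be made and changed run between C3, C4, N7 and C9 in the reaction `C/[CH:9]=[CH:3]\N.[H]/[N:7]=[C:4](/C)N>>C[C:4]1(N)[NH:7][CH:9](C)[CH:3]1N`. A carbon-carbon bond forms, a carbon-nitrogen bond forms, a carbon-carbon double bond becomes a single bond and a carbon-nitrogen double bond becomes a single bond: this step and the other members of its class, steps that start from two molecules, taken from a public data set and computed anew, share this pattern of bonds. Of a structure only the changing bonds, and which of them have an atom in common, decide on membership; 10 non-hydrogen atoms is the largest member's size. One reactant is an enamine, a three-carbon chain with a carbon-carbon double bond between C9 and C3. C9 carries a methyl group and one hydrogen, C3 carries an amino group and one hydrogen, and as drawn the methyl and amino groups stand on the same side of that double bond. The other reactant is acetamidine: C4 carries a methyl group and an amino group and is doubly bonded to N7, which bears one hydrogen. The new bond C4-C3 forms between the amidine carbon and the amino-bearing alkene carbon. The new bond N7-C9 forms between the imine nitrogen and the methyl-bearing alkene carbon. C3-C9 drops to a single bond, and C4-N7 drops to a single bond. The product is an azetidine, a saturated ring of four atoms in which C4 bears a methyl and an amino group, N7 one hydrogen, C9 a methyl group and one hydrogen, and C3 an amino group and one hydrogen. Both barriers are electronic energies in the gas phase, counted from the separated molecules, on geometries from B3LYP-D3(BJ)/def2-SVP. From B3LYP-D3(BJ)/def2-SVP to ωB97M-V/def2-TZVP this step's barrier goes from 62.9 kcal/mol to 65.5 kcal/mol: by +2.6 kcal/mol. In its class, 85 steps computed alike, the same change comes to +2.7 kcal/mol in the median and to between +1.2 kcal/mol and +4.6 kcal/mol in eight of ten: this step lies inside that span. The barrier at ωB97M-V/def2-TZVP of a next step computed alike is estimated by its barrier at B3LYP-D3(BJ)/def2-SVP with the class's median added, give or take 1.9 kcal/mol: it held in eight of ten or more of these steps. If nothing is added, this step's barrier at B3LYP-D3(BJ)/def2-SVP is 2.6 kcal/mol off the one at ωB97M-V/def2-TZVP; the class's median added gives a sum of 65.6 kcal/mol, 0.1 kcal/mol away: within the allowance. This step is one of the 85 steps counted.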